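Bonds to make and break, by their atom labels, all in this reaction as drawn: `COC(OC)[C:4]1([C:2](=O)[N:8]=[N+:7]=[N-:6])CC1>>COC(OC)[C:4]1([N:8]=[C:2]=O)CC1.[N:7]#[N:6]`. As drawn, from left to right, this step is a Curtius rearrangement.

C4-N8 is the one bond that forms. Two bonds break: C4-C2 and N8-N7. Two others change order: C2-N8 rises to a double bond, and N7-N6 rises to a triple bond. All of this belongs to the same step, and the drawing shows one arrow with no intermediate on it.

Now the reactant, `COC(OC)[C:4]1([C:2](=O)[N:8]=[N+:7]=[N-:6])CC1`, atom by atom. C4 is a carbon of a three-membered ring, and its two partners in that ring are methylene carbons. C4 bears no hydrogen. Its two remaining bonds go to a dimethoxymethyl group, which is a carbon with two methoxy groups and one hydrogen, and to the carbonyl carbon C2. C2 is bonded to C4, to its carbonyl oxygen and to N8, which makes the reactant an acyl azide. The azide chain runs from N8 through N7 to N6. N8 holds a single bond to C2 and a double bond to N7. N7 carries the formal plus charge, N6 carries the formal minus charge, and a double bond joins those two atoms.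

On the right stand two molecules: `COC(OC)[C:4]1([N:8]=[C:2]=O)CC1`, an isocyanate with N8 now on the ring carbon C4, and `[N:7]#[N:6]`, the nitrogen molecule made of N7 and N6. None of these changes touches the ring bonds or the dimethoxymethyl group.

Barriers from the reactant at its lowest located minimum, in electronic energy, in the gas phase, on geometries optimised at B3LYP-D3(BJ)/def2-SVP. This step's barrier is 37.8 kcal/mol at B3LYP/def2-SVP and 38.0 kcal/mol at B3LYP-D3(BJ)/def2-SVP: it moves by +0.2 kcal/mol. In its class, 203 steps computed alike, the same change comes to +0.3 kcal/mol in the median and to between -0.2 kcal/mol and +0.6 kcal/mol in eight of ten: this step lies inside that span. The class's median move, +0.3 kcal/mol, is small: what counts on a next step of this class computed alike is the allowance: the barrier at B3LYP/def2-SVP with the median added came within 0.5 kcal/mol of the barrier at B3LYP-D3(BJ)/def2-SVP in eight of ten or more of these steps. Held against this step: the sum, 38.1 kcal/mol, lies 0.1 kcal/mol from the barrier at B3LYP-D3(BJ)/def2-SVP, 38.0 kcal/mol: inside the allowance. This step's barrier is better taken from ωB97M-V/def2-TZVP, which on the same geometries gives 30.1 kcal/mol.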